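A: For the step `C[N:2]1[CH2:9][CH:1]=[C:6](C(=O)C(F)(F)F)[CH2:7]1>>C[n:2]1[cH:9][cH:1][c:6](C(=O)C(F)(F)F)[cH:7]1.[H][H]`, how much does the barrier depend on the level of theory I choose?

B: Let us begin with the bonds that are made and broken. H9-H7 forms, and this new bond joins two hydrogens that start on different ring carbons: H9 on C9 and H7 on C7. H9-C9 breaks and C7-H7 breaks. Inside the ring, C1-C6 drops to a single bond, while C9-C1 rises to a double bond and C6-C7 rises to a double bond. The ring has five atoms: N2, C9, C1, C6 and C7. Both C7 and C9 are bonded to N2, which carries a methyl group. C6 carries a carbonyl group that ends in a trifluoromethyl group. The step drawn here, read from left to right, is a loss of dihydrogen from a five-membered ring (a 1,4-elimination across the ring).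

Your question needs some care, because a barrier always belongs to a level. The geometries have one origin: the saddle point and the minima on both sides were optimised at B3LYP-D3(BJ)/def2-SVP. Every other level here is a single point on those geometries, an energy taken at structures that stay as they were found. Three questions are open. What does going to each other level do to the barrier? How high is the barrier at each level? And what is the energy between the two sides of the reaction at each level?

We need one convention for all the energies that come next. Barriers are counted from the reactant at its lowest located minimum; unless something else is named they are given in electronic energy, in the gas phase, at B3LYP-D3(BJ)/def2-SVP.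

Take the level whose name differs in the basis set alone: in electronic energy in the gas phase, the change from B3LYP-D3(BJ)/def2-SVP to B3LYP-D3(BJ)/def2-TZVP//B3LYP-D3(BJ)/def2-SVP moves the barrier, counted from the reactant at its lowest located minimum, by 1.0 kcal/mol, which counts as about the same. Now take a level that differs in both parts of its name: in electronic energy in the gas phase, the change from B3LYP-D3(BJ)/def2-SVP to M06-2X/def2-TZVP//B3LYP-D3(BJ)/def2-SVP raises the barrier, counted from the reactant at its lowest located minimum, by 3.4 kcal/mol. The third level keeps the basis set of the geometry's own level and has a different functional: in electronic energy in the gas phase, the change from B3LYP-D3(BJ)/def2-SVP to PBE0-D3(BJ)/def2-SVP//B3LYP-D3(BJ)/def2-SVP moves the barrier, counted from the reactant at its lowest located minimum, by 0.9 kcal/mol, which counts as about the same.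

Now the barriers themselves, in that same order, with the geometry's own level at the head. On the geometries optimised at B3LYP-D3(BJ)/def2-SVP, the saddle point's and those of the minima on both sides, the barrier in electronic energy above the reactant at its lowest located minimum in the gas phase comes to 44.5 kcal/mol at B3LYP-D3(BJ)/def2-SVP, 45.4 kcal/mol at B3LYP-D3(BJ)/def2-TZVP, 47.8 kcal/mol at M06-2X/def2-TZVP and 43.5 kcal/mol at PBE0-D3(BJ)/def2-SVP.

Your last question concerns the two sides of the reaction, the ring product with free dihydrogen set against the reactant. These numbers belong to the minima on the two sides. The calculation has a 0.5 kcal/mol reaction energy in electronic energy between the separate, relaxed molecules of the two sides at B3LYP-D3(BJ)/def2-SVP in the gas phase. Next in the order comes a -0.8 kcal/mol reaction energy in electronic energy between the separate, relaxed molecules of the two sides at B3LYP-D3(BJ)/def2-TZVP//B3LYP-D3(BJ)/def2-SVP in the gas phase. Then comes a 0.1 kcal/mol reaction energy in electronic energy between the separate, relaxed molecules of the two sides at M06-2X/def2-TZVP//B3LYP-D3(BJ)/def2-SVP in the gas phase. The order closes with a 3.6 kcal/mol reaction energy in electronic energy between the separate, relaxed molecules of the two sides at PBE0-D3(BJ)/def2-SVP//B3LYP-D3(BJ)/def2-SVP in the gas phase.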